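In `CO/[CH:5]=[CH:6]/[CH:4]=[CH2:3].C[C:8](c1ccco1)=[S:1]>>CO[C@@H:5]1[CH:6]=[CH:4][CH2:3][S:1][C@:8]1(C)c1ccco1`, a methoxy group sits on C5, one terminus of the four-carbon chain, and the other terminus, C3, is a methylene end. On the partner molecule, C8 bears a methyl group and a furan ring, attached through the ring carbon next to the ring oxygen, and C8 is double-bonded to S1. The step drawn here, read from left to right, is a hetero-Diels-Alder reaction of a diene with a thiocarbonyl compound.

Two bonds form: C5-C8 forms between the methoxy-bearing carbon and the thiocarbonyl carbon, and C3-S1 forms between the methylene end and sulfur. The C8-S1 bond drops to a single bond. Along the chain, C5-C6 and C4-C3 each drop to a single bond, and C6-C4 rises to a double bond. New in the product is a six-membered ring that contains sulfur and one carbon-carbon double bond. In that ring, C5 bears the methoxy group and a hydrogen, C8 bears the methyl group and the furan ring, and C3 is a methylene group bonded to sulfur. C5 and C8 are drawn as stereocentres.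

Barriers from the separated molecules, in electronic energy, in the gas phase, on geometries optimised at B3LYP-D3(BJ)/def2-SVP. This step's barrier reads 5.8 kcal/mol at B3LYP-D3(BJ)/def2-SVP and 9.5 kcal/mol at B3LYP-D3(BJ)/def2-TZVP, a move by +3.7 kcal/mol. The median move among 148 steps of its class computed alike is +3.6 kcal/mol; eight of ten moves range from +2.6 kcal/mol to +4.5 kcal/mol: this step lies inside that span. For a next step of this class computed alike: add the class's median to the barrier at B3LYP-D3(BJ)/def2-SVP and allow for 1.0 kcal/mol: in eight of ten or more of these steps the sum lay that near the barrier at B3LYP-D3(BJ)/def2-TZVP. With no median added, this step's two barriers, 5.8 kcal/mol and 9.5 kcal/mol, are 3.7 kcal/mol apart; the class's median added gives a sum of 9.4 kcal/mol, 0.1 kcal/mol away: within the allowance. This step is one of the 148 steps counted.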